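`Fc1ccccc1[C:7]([CH:6]=[C:10]=[O:5])=[O:2].[CH:3]#[CH:1]>>Fc1ccccc1-[c:7]1[cH:6][c:10](=[O:5])[cH:1][cH:3][o:2]1`

`CC(=O)OC[C:7](=[O:2])[CH:6]=[C:10]=[O:5].[CH:3]#[CH:1]>>CC(=O)OC[c:7]1[o:2][cH:3][cH:1][c:10](=[O:5])[cH:6]1`

The two reactions shown share their class: either one, taken from left to right as drawn, is a [4+2] cycloaddition of an alpha-oxoketene with an alkyne to a 4H-pyran-4-one.

Same in both, the 2-fluorophenyl member and the acetoxymethyl member: the left-hand side is two molecules, the alkyne with its carbons C3 and C1, and an open chain with a ketone carbonyl at O2 and C7, joined through C6 to the ketene end C10 and O5. The right-hand side is one molecule, a six-membered ring of O2, C3, C1, C10, C6 and C7, with O5 as a carbonyl oxygen on C10.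

New on the right, for both members: O2-C3 forms and C10-C1 forms, and these two bonds close the ring. Nothing breaks outright. O2-C7 drops to a single bond, C7-C6 rises to a double bond, C6-C10 drops to a single bond, and the triple bond C3-C1 becomes a double bond.

The one changed group sits on C7: a fluorinated benzene ring in the 2-fluorophenyl member, a methylene carrying an acetate oxygen in the acetoxymethyl member. On the left C7 is the ketone carbon; on the right it is the ring carbon between O2 and C6. So on both sides the group stands directly on an atom whose bonds change, and O2 and C6 separate C7 from C3 and C10, the carbons that gain the new bonds.

The reaction energies compared are electronic ones, from the single level B3LYP-D3(BJ)/def2-SVP; both reaction energies are defined alike: the difference between the separate, relaxed molecules of the two sides, with the left-hand side subtracted; a difference of 1.0 kcal/mol or less is too close to call; above that, the lower reaction energy is the more negative or less positive one; reactants and products keep their gas-phase structures, and the solvent model is applied to these in a single-point calculation.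

The reaction energies in the gas phase are -63.4 kcal/mol (the 2-fluorophenyl member) and -61.4 kcal/mol (the acetoxymethyl member): a difference of 2.0 kcal/mol, and the 2-fluorophenyl member lies lower.

In a conductor-like polarizable continuum model of acetonitrile the reaction energy of the 2-fluorophenyl member is -63.3 kcal/mol and that of the acetoxymethyl member -61.0 kcal/mol; the difference comes to 2.3 kcal/mol, and the lower value belongs to the 2-fluorophenyl member.

The difference, the acetoxymethyl member's reaction energy less the 2-fluorophenyl member's, is what a formal exchange would cost or give: the acetoxymethyl member's reaction forwards together with the 2-fluorophenyl member's backwards.

The 2-fluorophenyl member's reaction energy shifts by +0.1 kcal/mol between the gas phase and the conductor-like model of acetonitrile; the acetoxymethyl member's shifts by +0.4 kcal/mol; with its sign, the difference is +2.0 kcal/mol before and +2.3 kcal/mol after the change, 0.3 kcal/mol apart.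

In this class, where 333 pairs of 229 reactions are counted, 0.4 kcal/mol is the median size of a difference's change, 0.9 kcal/mol that of a reaction energy's shift; in eight pairs out of ten the change is 1.1 kcal/mol or less; ranking is possible in the gas phase for 217 pairs: in the conductor-like model of acetonitrile the ranking comes out the same in 196, opposite in 1, too close to call in 20; this pair is part of that count.

If a further pair from the class is to be judged, estimate the difference in the conductor-like model of acetonitrile by the one in the gas phase; eight times out of ten the two lie within 1.1 kcal/mol; of the 217 ranked pairs the ranking survives in 196; single reaction energies are shifted at least twice as much, 0.9 kcal/mol against 0.4 kcal/mol in the median; the accuracy of the continuum model is not what these counts test.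

For this pair the rule is off by 0.3 kcal/mol, a miss within the 1.1 kcal/mol that covers eight pairs in ten; and the 2-fluorophenyl member keeps the lower reaction energy from the gas phase to the conductor-like model of acetonitrile.

How often such an estimate holds was counted on some computed cases of the class; for further cases it may hold less often.

The gas-phase reaction energies are better taken from ωB97M-V/def2-TZVP, which on the same geometries gives -56.3 kcal/mol for the 2-fluorophenyl member and -56.4 kcal/mol for the acetoxymethyl member. By those values the two reaction energies are too close to rank. In acetonitrile, by the same solvent shifts as above, they become -56.2 kcal/mol for the 2-fluorophenyl member and -56.0 kcal/mol for the acetoxymethyl member, so there the two reaction energies are too close to rank.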